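`O=C(C(F)(F)F)[C@H:3]1[CH:9]=[CH:1][CH2:8]1>>O=C(C(F)(F)F)/[CH:3]=[CH:9]/[CH:1]=[CH2:8]`

`CC(C)(C)O[C@H:3]1[CH:9]=[CH:1][CH2:8]1>>CC(C)(C)O/[CH:3]=[CH:9]/[CH:1]=[CH2:8]`

As drawn, from left to right, either reaction is an electrocyclic ring opening of a cyclobutene.

What stays the same in the trifluoroacetyl member and the tert-butoxy member is the carbon framework that reacts. Each reactant is a cyclobutene with one substituent: a four-membered carbon ring holding one double bond. In both, the ring runs from C3 through C9, C1 and C8 back to C3. C9 and C1 share the double bond, C8 is a methylene carbon, and C3 carries one hydrogen and the substituent. One bond breaks, C3-C8, the single bond between the substituted ring carbon and the methylene carbon, and none forms. The other ring bonds change in the same step: C3-C9 rises to a double bond, C1-C8 rises to a double bond, and C9-C1 drops to a single bond. The one group that is changed sits on C3, an atom of the bond that breaks. In the trifluoroacetyl member, that group is a carbonyl group joined to C3 through its carbon and bearing a trifluoromethyl group. In the tert-butoxy member, it is joined to C3 through an oxygen atom, which bears a tert-butyl group. Each product is an open chain of four carbons, C3, C9, C1 and C8, with two double bonds, a methylene end at C8 and the changed group still on C3.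

No lower barrier is named where the two lie within 1.0 kcal/mol; electronic energy and the gas phase apply to every barrier here; the geometries come from B3LYP-D3(BJ)/def2-SVP for both levels; for either member a barrier is the height above the reactant at its lowest located minimum.

The barriers at B3LYP-D3(BJ)/def2-SVP are 30.2 kcal/mol for the trifluoroacetyl member and 23.4 kcal/mol for the tert-butoxy member; the tert-butoxy member's is the lower by 6.8 kcal/mol.

The trifluoroacetyl member's barrier stands at 33.8 kcal/mol and the tert-butoxy member's at 26.5 kcal/mol at ωB97M-V/def2-TZVP: the two lie 7.3 kcal/mol apart, and the tert-butoxy member has the lower barrier.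

From B3LYP-D3(BJ)/def2-SVP to ωB97M-V/def2-TZVP the trifluoroacetyl member's barrier moves by +3.6 kcal/mol and the tert-butoxy member's by +3.1 kcal/mol; the gap between the two, counted as the tert-butoxy member's barrier less the trifluoroacetyl member's, changes from -6.8 kcal/mol to -7.3 kcal/mol, by 0.5 kcal/mol.

Over 177 counted pairs, made of 120 reactions of this class, 2.3 kcal/mol is the median size of a barrier's move and 0.3 kcal/mol that of a gap's; eight of ten gaps move by 1.1 kcal/mol or less; the order that is called at B3LYP-D3(BJ)/def2-SVP, in 110 pairs, stands at ωB97M-V/def2-TZVP in 99, is turned round in none and is too close to call in 11; this pair is one of those counted.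

As for a further pair of this class, carry the gap over from B3LYP-D3(BJ)/def2-SVP to ωB97M-V/def2-TZVP unchanged and allow 1.1 kcal/mol, which covers eight cases of ten; the barriers themselves move at least twice as far: 2.3 kcal/mol in the median against 0.3 kcal/mol; what is counted is what the change of level does to a pair's gap, not the error of either level.

This pair's own move of the gap, 0.5 kcal/mol, lies within the 1.1 kcal/mol that covers eight cases of ten; the order of the two holds, with the tert-butoxy member the lower at B3LYP-D3(BJ)/def2-SVP as at ωB97M-V/def2-TZVP.

How often such an estimate holds was counted on some computed cases of the class; for further cases it may hold less often.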